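Let us start with what the forecaster could see: the structures, the bonds that change, the level, the medium and the question asked. It saw no number of the calculation, neither an energy nor a length nor a charge. So we put the same thing on the board and read it as it read it.

The step is `C/[N:8]=[N+:2](\C)[N-:5]C1CC1.FC(F)[C:1]#[CH:7]>>C[N:8]1[N:2](C)[N:5](C2CC2)[CH:7]=[C:1]1C(F)F`. The step drawn here, read from left to right, is a 1,3-dipolar cycloaddition of an azimine to an alkyne. Partner A is `C/[N:8]=[N+:2](\C)[N-:5]C1CC1`, which bears N2, N5 and N8, and partner B is `[CH:7]#[C:1]C(F)F`, which bears C1 and C7.

Look at the drawing. In partner A, N2 stands in the middle of the nitrogen chain and carries a methyl group and the positive charge. N8 is double-bonded to N2 and carries the other methyl group. N5 is drawn with the negative charge and carries the cyclopropyl group. In partner B, C1 carries the difluoromethyl group and C7 is the terminal carbon, with its hydrogen. N8-C1 and N5-C7 form, and a ring of five atoms closes.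

Now the forecaster's line of thought. The forecaster reasoned that the methyl and cyclopropyl groups would raise the highest occupied orbital of the dipole. The forecaster reasoned that the difluoromethyl group would lower the empty orbital of the alkyne. Flow from dipole to alkyne should then carry the step, and the forecaster judged that this pairing would set the height of the barrier. The forecaster took the product ring to be strongly stabilised, which is probably a mistake as the ring is non-aromatic with adjacent nitrogen lone pairs, and reasoned that such stabilisation would make the step strongly exothermic. The transition state should then sit early, with long forming bonds. The forecaster reasoned that N5 would be the more reactive terminus and C7 the more electrophilic carbon. N5-C7 should then be the shorter of the two forming bonds, and N8-C1 should be the longer.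

We turn to the calculation, and we begin with the climb, so we fix the convention: unless something else is named, an energy here is an enthalpy at ωB97M-V/def2-TZVP on geometries from B3LYP-D3(BJ)/def2-SVP in the gas phase, and a barrier is counted from the complex of the two partners. How high is the saddle point? With the saddle point and the minima on both sides kept as optimised at B3LYP-D3(BJ)/def2-SVP, the barrier in enthalpy above the complex of the two partners in the gas phase comes to 15.1 kcal/mol at B3LYP-D3(BJ)/def2-SVP, 12.9 kcal/mol at PBE0-D3(BJ)/def2-SVP, 18.2 kcal/mol at ωB97X-D/6-311+G(d,p), 17.0 kcal/mol at ωB97X-D/def2-SVP and 17.0 kcal/mol at ωB97M-V/def2-TZVP. The blind forecast of 14.0 kcal/mol for the barrier in enthalpy above the complex of the two partners at ωB97M-V/def2-TZVP//B3LYP-D3(BJ)/def2-SVP in the gas phase came out 3.0 kcal/mol too low.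

Next on the board comes a -45.9 kcal/mol reaction energy in enthalpy between the minima at the two ends of the path at ωB97M-V/def2-TZVP//B3LYP-D3(BJ)/def2-SVP in the gas phase. How many stages do we draw? The path has a single stage.

What about the orbitals? For partner A we write down the HOMO of partner A at -5.4 eV at B3LYP-D3(BJ)/def2-SVP and the LUMO of partner A at -0.6 eV at B3LYP-D3(BJ)/def2-SVP. Beside them go the HOMO of partner B at -8.5 eV at B3LYP-D3(BJ)/def2-SVP and the LUMO of partner B at -0.1 eV at B3LYP-D3(BJ)/def2-SVP. Which pairing has the narrower gap? The gap from the HOMO of partner A to the LUMO of partner B at B3LYP-D3(BJ)/def2-SVP, 5.3 eV, is smaller than the gap from the HOMO of partner B to the LUMO of partner A at B3LYP-D3(BJ)/def2-SVP, 7.8 eV.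

Where do the two new bonds end up? The path ends with N8-C1 measuring 1.40 Å at the product end of the path and N5-C7 measuring 1.44 Å.

Now we go back to the saddle point itself. The optimised structure has N8-C1 measuring 2.18 Å at the transition state. The forecast of 2.30 Å for N8-C1 came out 0.12 Å too long, which counts as a hit. The other forming bond is there too, with N5-C7 measuring 2.11 Å. The forecast of 2.12 Å for N5-C7 came out 0.01 Å too long, which counts as a hit.

Lengths are one ruler, and electrons give us another. The bond orders are of Wiberg's kind, in the IAO basis and the charges are IAO charges, at B3LYP-D3(BJ)/def2-SVP. Between the partners, partner A has given up 0.12 e of charge at the transition state, and partner B has taken up 0.12 e of charge at the transition state.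

On the forming bonds we read a bond order of 0.33 for N8-C1 at the transition state and a bond order of 0.36 for N5-C7. The bonds already present in the two partners stand at a bond order of 1.30 for N8-N2, a bond order of 1.29 for N2-N5 and a bond order of 2.45 for C1-C7.

How far along the way is this structure? N8-C1 stands at 30% of its change in bond order, and N5-C7 stands at 35% of its change in bond order. On average the two forming bonds stand at 32% of their change in bond order. The blind forecast that the transition state would be early holds: the transition state is early.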